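`C1CC([NH2+:3][BH3-:4])C1.C[N:8]=[CH2:2]`

What does trading a cyclobutyl group for a 4-fluorophenyl group on N3 do to a step that moves two hydrogens from one molecule to another?

I start with the cyclobutyl reaction as drawn: `C1CC([NH2+:3][BH3-:4])C1.C[N:8]=[CH2:2]>>C1CC([NH:3][BH2:4])C1.C[NH:8][CH3:2]`. The other member starts from `[BH3-][NH2+]c1ccc(F)cc1` and the same `C=NC`.

I read the atoms. H3 sits on N3 and ends on N8. H4 sits on B4 and ends on C2. So two bonds form, H3-N8 and H4-C2, and two break, H3-N3 and B4-H4. The varied group is bonded directly to N3, an atom that loses a bond in this step. B4 sits next to N3. N8 and C2 belong to the second molecule.

Three things are open for me. How high is the barrier in each member? Does H3 leave N3 in step with H4 leaving B4? Do the charges on the reacting atoms differ?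

I need an energy now. The level is ωB97M-V/def2-TZVP//B3LYP-D3(BJ)/def2-SVP in the gas phase, the energies are given in electronic energy and a barrier is counted from the separated molecules, unless something else is named. Across the pair, going from the 4-fluorophenyl member to the cyclobutyl member raises the barrier in electronic energy above the separated molecules at ωB97M-V/def2-TZVP//B3LYP-D3(BJ)/def2-SVP in the gas phase by 4.2 kcal/mol, from 9.5 kcal/mol to 13.7 kcal/mol.

On to the transition states. I will speak of bond progress and charges, and the bond orders are of Wiberg's kind, in the IAO basis and the charges are IAO charges, at B3LYP-D3(BJ)/def2-SVP. The transition state is early in both members. The two members are about the same in the mean share of their change in bond order that the four forming and breaking bonds have made and the charge on H3, all at the transition state. I turn to what differs.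

I begin at N3, where the group sits, and H3-N3 is the bond to ask about. H3-N3 is further along than B4-H4 at the transition state of the 4-fluorophenyl member. The bond that takes over H3 is H3-N8. H3-N3 and H3-N8 are about equally far along at the transition state of the 4-fluorophenyl member. Now the transfer of H4. B4-H4 and H4-C2 are about equally far along at the transition state of the 4-fluorophenyl member. The cyclobutyl member gets the same questions. H3-N8, H4-C2, H3-N3 and B4-H4 are about equally far along at the transition state of the cyclobutyl member. How evenly do the four bonds change? The synchronicity at the transition state of the 4-fluorophenyl member, 0.58, is smaller than that at the transition state of the cyclobutyl member, 0.98.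

Now the charges, atom by atom, starting at the site of the change. The charge on N3 at the transition state of the 4-fluorophenyl member, -0.35 e, is more negative than that at the transition state of the cyclobutyl member, -0.32 e. Its neighbour B4 comes next. The charge on B4 at the transition state of the cyclobutyl member, -0.24 e, is more positive than that at the transition state of the 4-fluorophenyl member, -0.33 e. On the second molecule I look at N8, which takes H3. The charge on N8 at the transition state of the 4-fluorophenyl member, -0.20 e, is more positive than that at the transition state of the cyclobutyl member, -0.35 e. C2 takes H4. The charge on C2 at the transition state of the 4-fluorophenyl member, -0.04 e, is more positive than that at the transition state of the cyclobutyl member, -0.09 e.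

Where does each step end? The reaction energy in electronic energy between the separate, relaxed molecules of the two sides at ωB97M-V/def2-TZVP//B3LYP-D3(BJ)/def2-SVP in the gas phase for the cyclobutyl member, -29.1 kcal/mol, is higher than that for the 4-fluorophenyl member, -33.1 kcal/mol.

One atom remains, H4, on its way from B4 to C2. The charge on H4 at the transition state of the cyclobutyl member, 0.02 e, is more positive than that at the transition state of the 4-fluorophenyl member, -0.05 e. Does the charge on H4 go along with the barrier in this pair?

In this pair the lower barrier in electronic energy above the separated molecules at ωB97M-V/def2-TZVP//B3LYP-D3(BJ)/def2-SVP in the gas phase goes with the more negative charge on H4 at the transition state.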